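Here is the drawing, and the groups around the reacting atoms are what I read first: `Cc1cc(F)c[c:8]c1N(C[CH:9]=[CH2:3])C(N[C@@H](c1ccccc1)C)=O>>c1c(cc(c2N(C[CH:9][CH2:3][c:8]21)C(N[C@@H](c1ccccc1)C)=O)C)F`. C8 is the ring carbon with the open valence, right beside the ring carbon that bears the nitrogen. The next ring carbon round carries a methyl group, and a fluorine sits one ring carbon removed from C8. The nitrogen carries the urea carbonyl and the allyl arm. C3 is the bare methylene end of that arm, and C9 is the inner alkene carbon. In kind, the step is an attack of an aryl radical on an allyl group that makes a six-membered ring. C3-C8 forms, and C3-C9 drops to a single bond. In the product, C9 carries the open valence.

The blind forecaster reasoned that a very reactive aryl radical trades a weak pi bond for a strong sigma bond, so the step should have an early transition state and a small intrinsic barrier. The forecaster reasoned that the main cost would be geometric, since the tether through nitrogen must bring C3 up to C8 in the ring plane. The forecaster expected the ortho methyl group and the urea group to force the arm out of the aryl plane, and it reasoned that this would lift the barrier above that of simple intermolecular aryl addition. With an early transition state, the forming bond should stay long.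

How far apart are the reacting carbons at the transition state? The optimised transition state has a C3-C8 separation of 2.31 Å at the saddle point and a C3-C9 distance of 1.35 Å in the transition structure. The forecast of 2.29 Å for C3-C8 is 0.02 Å shorter than the calculated value. The alkene bond of the reactant appears as a C3-C9 distance of 1.32 Å at the start of the path. The two carbon-carbon single bonds around C3 come out as a C3-C8 distance of 1.51 Å at the end of the path and a C3-C9 distance of 1.49 Å at the product end of the path.

Now the energy. Gas-phase electronic energy is meant, measured from the reactant-side minimum. Both energies and geometries rest on a neural network potential named OrbMol v2. The calculation shows a barrier of 4.4 kcal/mol. The blind forecast of 8.5 kcal/mol for the barrier lies 4.1 kcal/mol over the calculated value. The balance of the step comes to a -39.2 kcal/mol reaction energy, between the two end minima. The barrier rests on one starting conformer. The potential approximates ωB97M-V with def2-TZVPD.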